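`c1coc([CH2:4][CH2:9][O:5][CH:1]=[O:8])n1>>[OH:8][CH:1]=[O:5].c1coc([CH:4]=[CH2:9])n1`

`COC(=O)c1ccc([CH2:4][CH2:9][O:5][CH:1]=[O:8])cc1>>COC(=O)c1ccc([CH:4]=[CH2:9])cc1.[O:5]=[CH:1][OH:8]`

The two reactions drawn here belong to one class: read from left to right, each is an ester pyrolysis (syn elimination of an acid from a carboxylic or carbonic ester).

The single change between the two structures is the group on C4. In the oxazol-2-yl member that group is a five-membered oxazole ring, joined to C4 through the ring carbon between the ring oxygen and the ring nitrogen. In the 4-(methoxycarbonyl)phenyl member it is a benzene ring, joined to C4 at one ring carbon and bearing a methyl ester group on the ring carbon opposite. Each molecule is a formate ester: C4 carries H4 and is bonded to the methylene carbon C9, C9 carries O5, and O5 is bonded to the formyl carbon C1, whose carbonyl oxygen is O8. In both reactions H4-C4 breaks, H4-O8 forms and C9-O5 breaks. C4-C9 rises to a double bond, O5-C1 rises to a double bond, and C1-O8 drops to a single bond. At the transition state the reacting atoms C4, C9, O5, C1, O8 and H4 form a ring of six atoms. The changed group sits directly on C4, an atom that loses its bond to H4. Each reaction gives formic acid, built from C1, O5, O8 and H4, and a vinyl compound whose vinyl group, C4 and C9, stands on the oxazole ring in the oxazol-2-yl member and on the ester-bearing benzene ring in the 4-(methoxycarbonyl)phenyl member.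

The numbers compared are electronic energies at B3LYP-D3(BJ)/def2-SVP; the zero of both barriers is the reactant at its lowest located minimum; at 1.0 kcal/mol or less a gap counts as too close to call; no structure is optimised anew in the solvent model: the geometries are the gas-phase ones.

In the gas phase the barrier is 44.0 kcal/mol for the oxazol-2-yl member and 45.1 kcal/mol for the 4-(methoxycarbonyl)phenyl member, a gap of 1.1 kcal/mol with the oxazol-2-yl member as the lower.

The oxazol-2-yl member comes to a barrier of 44.4 kcal/mol in a conductor-like polarizable continuum model of toluene, the 4-(methoxycarbonyl)phenyl member to one of 45.1 kcal/mol, a gap of 0.7 kcal/mol: too close to call.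

With the change of medium the oxazol-2-yl member's barrier moves by +0.4 kcal/mol and the 4-(methoxycarbonyl)phenyl member's by 0.0 kcal/mol; the gap, the 4-(methoxycarbonyl)phenyl member's barrier less the oxazol-2-yl member's, goes from +1.1 kcal/mol to +0.7 kcal/mol: a move of 0.4 kcal/mol.

Over 195 counted pairs, made of 216 reactions of this class, a single barrier moves by a median of 0.4 kcal/mol, the gap of a pair by a median of 0.4 kcal/mol, signs left aside; eight of ten gaps stay within 0.8 kcal/mol; where the gap is called in the gas phase, in 136 pairs, the order holds in the conductor-like model of toluene in 130, turns in none and is too close to call in 6; this pair is among those counted.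

When a further pair of the class is taken up, the gap in the conductor-like model of toluene is usually found within 0.8 kcal/mol of the gap in the gas phase; a barrier by itself moves by 0.4 kcal/mol in the median, no further than a gap (0.4 kcal/mol); what is counted is what the change of medium does to a pair's gap, not the error of the continuum model.

Here the gap moves by 0.4 kcal/mol, which is within the allowance of 0.8 kcal/mol; the oxazol-2-yl member has the lower barrier in the gas phase; in the conductor-like model of toluene the two are too close to call.

How often such an estimate holds was counted on some computed cases of the class; for further cases it may hold less often.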